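`CC(C)[C:1]#[N+:4][O-:6].CO[C:2]#[CH:5]>>CO[c:2]1[o:6][n:4][c:1](C(C)C)[cH:5]1`
`CC(C)[C:1]#[N+:4][O-:6].CC(C)[C:2]#[CH:5]>>CC(C)[c:1]1[n:4][o:6][c:2](C(C)C)[cH:5]1`

Each of the two reactions drawn here, read from left to right, is a 1,3-dipolar cycloaddition of a nitrile oxide to an alkyne.

One change separates the two: the group on C2 of the alkyne is methoxy in the methoxy member and isopropyl in the isopropyl member. Everything else is shared. Note to self, keep the groups apart: both members also use the same nitrile oxide, which has its own isopropyl group on C1, then the linear chain C1, N4, O6, with a formal plus on N4 and a formal minus on O6. The alkyne is terminal, with a hydrogen on C5 and a triple bond C5-C2. In the methoxy member the group is tied to C2 through its oxygen; in the isopropyl member, through the central carbon of the group. Two bonds form: C1-C5 is a new bond, and O6-C2 is the other. No bond breaks as drawn. C1-N4 and C5-C2 are drawn triple on the left and stand as ring bonds on the right. The changed group sits directly on C2, an atom of the new bond O6-C2. Each product is an isoxazole, a ring of five atoms running O6, N4, C1, C5, C2, with the hydrogen still on C5.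

All barriers here are electronic energies in the gas phase; gaps of 1.0 kcal/mol or less are left uncalled; the energies at both levels rest on the geometries optimised at B3LYP-D3(BJ)/def2-SVP; a barrier means, for both members, the height above the separated molecules.

At B3LYP-D3(BJ)/def2-SVP the calculation gives 7.8 kcal/mol for the methoxy member and 9.0 kcal/mol for the isopropyl member; between the two lies a gap of 1.2 kcal/mol, the methoxy member being the lower.

At ωB97M-V/def2-TZVP the barrier is 13.2 kcal/mol for the methoxy member and 13.7 kcal/mol for the isopropyl member; at 0.5 kcal/mol apart the two are too close to call.

The barriers move by +5.4 kcal/mol for the methoxy member and by +4.7 kcal/mol for the isopropyl member between B3LYP-D3(BJ)/def2-SVP and ωB97M-V/def2-TZVP; the gap between the two, counted as the isopropyl member's barrier less the methoxy member's, changes from +1.2 kcal/mol to +0.5 kcal/mol, by 0.7 kcal/mol.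

Taking the counted pairs of the class together, 244 pairs of 171 reactions, barriers move by 4.2 kcal/mol in the median, gaps by 0.3 kcal/mol, each taken without its sign; in eight of ten pairs the gap moves by 0.8 kcal/mol at most; taken over the 130 pairs whose gap is called at B3LYP-D3(BJ)/def2-SVP: the same order at ωB97M-V/def2-TZVP in 113, the other order in none, too close to call in 17; this pair is one of those counted.

Should a further pair of this class come up, what the gap is at B3LYP-D3(BJ)/def2-SVP serves as the estimate at ωB97M-V/def2-TZVP, and eight of ten stay within 0.8 kcal/mol of that; a barrier by itself moves by 4.2 kcal/mol in the median, at least twice as far as a gap (0.3 kcal/mol); these numbers leave aside how near either level comes to the truth.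

For this pair the gap's move is 0.7 kcal/mol: within the 0.8 kcal/mol that covers eight cases of ten; the methoxy member has the lower barrier at B3LYP-D3(BJ)/def2-SVP; at ωB97M-V/def2-TZVP the two are too close to call.

How often such an estimate holds was counted on some computed cases of the class; for further cases it may hold less often.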